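`C=[CH:8][N:4](C)C.[H]/[N:7]=[CH:3]/N`

How high is the barrier of this step at each level of theory used, and by how much does each level differ from the level at which the geometries were found?

At the saddle point the reacting atoms form a ring of four atoms, N4, C8, N7 and C3, in the reaction `C=[CH:8][N:4](C)C.[H]/[N:7]=[CH:3]/N>>C=[CH:8][NH:7][CH:3](N)[N:4](C)C`. The first molecule has N4 bearing two methyl groups and a vinyl group, whose inner carbon is C8. The second has N7 doubly bonded to C3, and C3 also carries an amino group. In the product, N7 links C8 to C3, and C3 bears both its amino group and the dimethylamino nitrogen N4. Two bonds form, N4-C3 and C8-N7. N4-C8 breaks, and C3-N7 drops to a single bond. All four sides of the ring are bonds that change.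

The saddle point and the minima on both sides were optimised at B3LYP-D3(BJ)/def2-SVP, and every other level here is a single-point energy on those geometries. How high is the barrier at each level? And how large is the shift from the level of the geometries to each of the others?

What follows is electronic energy at B3LYP-D3(BJ)/def2-SVP in the gas phase wherever nothing else is named, with each barrier counted from the separated molecules. Counted this way, the step has a 59.2 kcal/mol barrier in electronic energy above the separated molecules at B3LYP-D3(BJ)/def2-SVP in the gas phase. The first single point gives a 66.5 kcal/mol barrier in electronic energy above the separated molecules at B3LYP/def2-SVP//B3LYP-D3(BJ)/def2-SVP in the gas phase. The second yields a 57.5 kcal/mol barrier in electronic energy above the separated molecules at M06-2X/def2-TZVP//B3LYP-D3(BJ)/def2-SVP in the gas phase. The third comes to a 57.8 kcal/mol barrier in electronic energy above the separated molecules at ωB97M-V/def2-TZVP//B3LYP-D3(BJ)/def2-SVP in the gas phase.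

Now the shifts, taken in the same order. At B3LYP-D3(BJ)/def2-SVP, in electronic energy, the D3(BJ) dispersion term lowers the barrier, counted from the separated molecules, by 7.3 kcal/mol. For the second single point, going from B3LYP-D3(BJ)/def2-SVP to M06-2X/def2-TZVP//B3LYP-D3(BJ)/def2-SVP, in electronic energy in the gas phase, lowers the barrier, counted from the separated molecules, by 1.7 kcal/mol. For the third, going from B3LYP-D3(BJ)/def2-SVP to ωB97M-V/def2-TZVP//B3LYP-D3(BJ)/def2-SVP, in electronic energy in the gas phase, lowers the barrier, counted from the separated molecules, by 1.4 kcal/mol.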